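Student: Here is a step, `O=[C:3]=[CH:4]F.C[C:5]1=[CH:1]C1>>C[C@:5]12C[C@H:1]1[C@H:4](F)[C:3]2=O`; how do I read it, and what margin do I keep on a further step of its kind?

Tutor: Begin with the groups. In `O=[C:3]=[CH:4]F`, C4 bears a fluorine and a hydrogen and is double-bonded to C3, which carries the oxygen. In `C[C:5]1=[CH:1]C1`, C5 bears a methyl group and C1 a hydrogen; these two carbons are joined by a double bond, and a methylene carbon links them to close a three-membered ring. The step drawn here, read from left to right, is a [2+2] cycloaddition of a ketene with an alkene to a cyclobutanone. The product is `C[C@:5]12C[C@H:1]1[C@H:4](F)[C:3]2=O`. Its four-membered ring runs through C3, C4, C1 and C5, with the carbonyl group at C3, and it shares C1 and C5 with the three-membered ring. Two bonds are new: C4-C1 forms, and C3-C5 forms. The drawing shows no bond lost outright. C4-C3 drops to a single bond. C5-C1 drops to a single bond. In the product, C5, C1 and C4 are drawn as stereocentres.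

All energies are electronic energies in the gas phase; one set of geometries, optimised at B3LYP-D3(BJ)/def2-SVP, serves both levels; reaction energies are differences between the separate, relaxed molecules of the two sides. This step's reaction energy reads -65.0 kcal/mol at B3LYP-D3(BJ)/def2-SVP and -59.5 kcal/mol at B3LYP-D3(BJ)/def2-TZVP, a shift of +5.5 kcal/mol. Within the class, over 85 counted steps, shifts run from +5.6 kcal/mol to +7.1 kcal/mol in eight cases of ten, with a median of +6.3 kcal/mol; this step is among those counted and lies under that span. For a further step in this class, the estimate of the reaction energy at B3LYP-D3(BJ)/def2-TZVP is the value at B3LYP-D3(BJ)/def2-SVP plus 6.3 kcal/mol, give or take 0.8 kcal/mol, that span's farthest reach from its median; such a margin covers the move from one level to the other and says nothing of the error left at the second. For this step the rule yields -65.0 kcal/mol plus 6.3 kcal/mol, that is -58.7 kcal/mol; the calculation at B3LYP-D3(BJ)/def2-TZVP has -59.5 kcal/mol, 0.8 kcal/mol away, inside the margin; a step beyond the span's end nearer the median can still lie inside the margin, which is the span's longer side.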